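A: Take the groups on the reacting atoms in `CC1=CC(=O)[C@@H]2C(C)(C)CCC[C@@]2(C)[C@@H]1[CH:9]=[O:10].O=[C:4]([C@@H]1CCC[N:6]1[C:3]1=[CH:1]CCCC1)[OH:5]>>CC1=CC(=O)[C@@H]2C(C)(C)CCC[C@@]2(C)[C@@H]1[C@H:9]([OH:10])[C@H:1]1CCCC/[C:3]1=[N+:6]1\CCC[C@H]1[C:4](=O)[O-:5]`. C9 is the aldehyde carbon of the substrate, double-bonded to O10 and attached to a ring carbon that lies between an alkene carbon and a carbon with a methyl group. C1 is a ring carbon of the cyclohexanone proline enamine, double-bonded to C3 and carrying one hydrogen. C3 carries N6 of the proline ring, and the neighbouring ring carbon holds the acid group, C4, with H5 on O5.

B: Which bonds have to change?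

A: Two bonds form, C9-C1 and O10-H5, and H5-O5 breaks. In the same step, C3-C1 falls to a single bond, N6-C3 turns into a double bond and C9-O10 falls to a single bond. The product as drawn has a formal plus charge on N6 and a formal minus charge on O5.

A: The change drawn is an addition of a proline enamine to an aldehyde.

B: How long is the new carbon-carbon bond at the transition state, and is H5 nearer to O5 or to O10?

A: The saddle point shows C9-C1 at 2.04 Å in the transition state. As for H5, O10-H5 in the transition state, 1.39 Å, is longer than H5-O5, 1.07 Å.

B: What do the two sides of the step have for those bonds?

A: The product has C9-C1 of length 1.56 Å at the path's end and O10-H5 at 0.98 Å in the path's last minimum; the reactant has H5-O5 at 0.98 Å at the reactant end of the path.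

B: And how far has each bond changed at the saddle point?

A: Bond orders are Wiberg's, from GFN2-xTB. The computation finds a bond order of 0.41 for C9-C1 at the saddle point, a bond order of 0.23 for O10-H5 and a bond order of 0.61 for H5-O5.

B: What about the bonds next to the reacting atoms?

A: On the enamine side there is a bond order of 1.32 for C3-C1, along with a bond order of 1.39 for N6-C3. The aldehyde has a bond order of 1.44 for C9-O10, and the acid group has a bond order of 1.24 for O5-C4.

B: How high is the step?

A: Counting starts at the complex of the two partners, in gas-phase electronic energy, unless noted. The neural network potential OrbMol v2 yielded both energies and geometries. The step has a barrier of 19.9 kcal/mol. The path was traced from a single starting conformer.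

B: And where does it come out?

A: The step closes with a reaction energy that comes to -1.9 kcal/mol from start to end of the path. The potential was fitted to ωB97M-V in def2-TZVPD. The energy of the saddle point was lowered by three tenths of a kcal/mol, to agree with DFT on similar steps.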